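`[O-]/C=[CH:2]/[NH+:4]=[CH2:6].N[CH:3]=O`

C6-C3 and C2-H3 have to form, and C3-H3 has to break. In `[CH2:6]=[NH+:4]/[CH:2]=C/[O-]`, C6 is the methylene end of a double bond to N4, and N4 carries the positive charge. On the other side of N4 stands C2, which is double-bonded to a carbon that holds the negatively charged oxygen. In `N[CH:3]=O`, C3 is the carbonyl carbon, with an amino group, and it holds H3.

What do the drawn structures say about the product? In `N[C:3](=O)[CH2:6][NH:4][CH2:2]C=O`, C3 is joined to C6 and keeps its oxygen and its amino group. The former H3 now sits on C2, and the carbon next to C2 has become an aldehyde carbon. C6-N4 drops to a single bond, as does the bond from C2 to that neighbouring carbon, whose bond to oxygen rises to a double bond. So a hydrogen passes from one carbon to another while a new carbon-carbon bond closes.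

On which geometries do the energies of this step stand? The saddle point and the minima on both sides were optimised at B3LYP-D3(BJ)/def2-SVP. The levels B3LYP/def2-SVP, M06-2X/def2-TZVP and ωB97M-V/def2-TZVP are single points on those geometries. Two questions remain open. What does each of these levels do to the barrier of this step? And how high does that barrier stand at each of them?

What follows is electronic energy at B3LYP-D3(BJ)/def2-SVP in the gas phase wherever nothing else is named, with each barrier counted from the separated molecules.

The shifts come now, beginning with the dispersion term. At B3LYP-D3(BJ)/def2-SVP, in electronic energy, the D3(BJ) dispersion term lowers the barrier, counted from the separated molecules, by 5.6 kcal/mol.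

What happens with M06-2X/def2-TZVP? Set against B3LYP-D3(BJ)/def2-SVP, M06-2X/def2-TZVP//B3LYP-D3(BJ)/def2-SVP raises the barrier, counted from the separated molecules, by 2.8 kcal/mol, both in electronic energy in the gas phase.

And with ωB97M-V/def2-TZVP? Set against B3LYP-D3(BJ)/def2-SVP, ωB97M-V/def2-TZVP//B3LYP-D3(BJ)/def2-SVP moves the barrier, counted from the separated molecules, by 0.7 kcal/mol, which counts as about the same, both in electronic energy in the gas phase.

That leaves the barriers themselves, in the same order. For the step in which C6-C3 forms and C3-H3 breaks, the calculation gives a barrier in electronic energy above the separated molecules at B3LYP-D3(BJ)/def2-SVP in the gas phase that comes to 27.3 kcal/mol. Beside it stands a barrier in electronic energy above the separated molecules at B3LYP/def2-SVP//B3LYP-D3(BJ)/def2-SVP in the gas phase that comes to 32.9 kcal/mol. Next comes a barrier in electronic energy above the separated molecules at M06-2X/def2-TZVP//B3LYP-D3(BJ)/def2-SVP in the gas phase that comes to 30.1 kcal/mol. The last entry for this saddle point is a barrier in electronic energy above the separated molecules at ωB97M-V/def2-TZVP//B3LYP-D3(BJ)/def2-SVP in the gas phase that comes to 28.0 kcal/mol.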